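What sits on the reacting atoms? The nitrile oxide is `O=[N+]([O-])c1ccc([C:8]#[N+:7][O-:1])cc1`: C8 is triple-bonded to N7, N7 is bonded to O1, and C8 also carries a benzene ring with a nitro group para to it. The alkyne is `C[C:5]#[C:3]Br`: C3 carries the bromine, C5 carries the methyl group, and a triple bond joins them. The ends of the three-atom unit are C8 and O1, and the ends of the alkyne are C3 and C5.

What has to be settled is which end meets which, and two pairings exist. The bromo-bearing carbon at carbon path is drawn `O=[N+]([O-])c1ccc([C:8]#[N+:7][O-:1])cc1.C[C:5]#[C:3]Br>>C[c:5]1[o:1][n:7][c:8](-c2ccc([N+](=O)[O-])cc2)[c:3]1Br`: C8-C3 forms and O1-C5 forms, giving `Cc1onc(-c2ccc([N+](=O)[O-])cc2)c1Br`. The bromo-bearing carbon at oxygen path is drawn `O=[N+]([O-])c1ccc([C:8]#[N+:7][O-:1])cc1.C[C:5]#[C:3]Br>>C[c:5]1[c:8](-c2ccc([N+](=O)[O-])cc2)[n:7][o:1][c:3]1Br`: C8-C5 forms and O1-C3 forms, giving `C[c:5]1[c:8](-c2ccc([N+](=O)[O-])cc2)[n:7][o:1][c:3]1Br`. Each product has a ring of five atoms: O1, N7, C8, C3 and C5. In the one, the bromine stands on the ring carbon next to C8 and the methyl group on the ring carbon next to O1. In the other, those two places are swapped.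

So far everything can be checked against the drawings. What could be guessed from them alone? The forecaster reasoned that the nitro-bearing ring would pull density out of the dipole and make C8 its electrophilic end. It reasoned that bromine would polarize the triple bond and leave C3 relatively electron poor, which is probably mistaken: C3 is likely the more electron-rich end of this alkyne. The forecaster thought that the methyl group on C5 would reinforce that polarization, probably also a mistake, since a methyl group tends to push π density toward the far carbon, here C3. The forecaster argued that pairing the methyl-bearing carbon with C8 would be a poor match of polarity, a mistaken inference from its own premises, which would make C5 the richer carbon and so the better match for an electrophilic C8. It reasoned that a polarizable, halogen-bearing carbon bonding to C8 would need reduced distortion. The forecaster expected that the bromo-bearing carbon at carbon path would have the lower barrier, and it guessed a figure for the gap.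

The setting, unless another is named: electronic energy, ωB97M-V/def2-TZVP//B3LYP-D3(BJ)/def2-SVP, the gas phase, with a barrier measured from the separated molecules. The blind forecast that the bromo-bearing carbon at carbon path would have the lower barrier holds: the barrier in electronic energy above the separated molecules at ωB97M-V/def2-TZVP//B3LYP-D3(BJ)/def2-SVP in the gas phase on the bromo-bearing carbon at oxygen path, 18.2 kcal/mol, is higher than that on the bromo-bearing carbon at carbon path, 15.5 kcal/mol. On the size of the gap, the blind forecast of 2.0 kcal/mol for the gap by which the bromo-bearing carbon at carbon path would lie below the other, both barriers taken in electronic energy above the separated molecules at ωB97M-V/def2-TZVP//B3LYP-D3(BJ)/def2-SVP in the gas phase, came out 0.7 kcal/mol too small, which counts as a hit.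

A barrier is one number for a whole structure. What has to be known next is how much of each new bond exists at the top. The charges are IAO charges and the bond orders are of Wiberg's kind, in the IAO basis, at B3LYP-D3(BJ)/def2-SVP. How far along is each path at its saddle point? The transition state is early in both paths. Bond by bond, C8-C3 has made 20% of its change in bond order at the transition state of the bromo-bearing carbon at carbon path, and O1-C5 has made 17% of its change in bond order. On the other path, C8-C5 has made 20% of its change in bond order at the transition state of the bromo-bearing carbon at oxygen path, and O1-C3 has made 17% of its change in bond order. C8-C5 and O1-C3 are about equally far along at the transition state of the bromo-bearing carbon at oxygen path.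

Where does this leave the comparison of the two paths? The bromo-bearing carbon at carbon path is favoured over the bromo-bearing carbon at oxygen path, of the paths computed, and the barrier in electronic energy above the separated molecules at ωB97M-V/def2-TZVP//B3LYP-D3(BJ)/def2-SVP in the gas phase of the bromo-bearing carbon at oxygen path lies 2.7 kcal/mol above that of the bromo-bearing carbon at carbon path.

Can the charges tell the two saddle points apart? Start at the nitrile oxide: the two paths are about the same in the charge on C8 and the charge on O1, all at the transition state. The alkyne carbons remain, and here the calculation has C3 with a charge of -0.24 e at the transition state of the bromo-bearing carbon at carbon path and C5 with a charge of 0.02 e. Reversing the orientation brings C3 with a charge of -0.17 e at the transition state of the bromo-bearing carbon at oxygen path and C5 with a charge of -0.07 e.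

And what of the two products, taken from the same starting molecules? The reaction energy in electronic energy between the separate, relaxed molecules of the two sides at ωB97M-V/def2-TZVP//B3LYP-D3(BJ)/def2-SVP in the gas phase on the bromo-bearing carbon at carbon path, -88.6 kcal/mol, is lower than that on the bromo-bearing carbon at oxygen path, -85.9 kcal/mol.

What of the two barriers at the geometry's own level? The barrier in electronic energy above the separated molecules at B3LYP-D3(BJ)/def2-SVP in the gas phase on the bromo-bearing carbon at carbon path, 11.7 kcal/mol, is lower than that on the bromo-bearing carbon at oxygen path, 14.8 kcal/mol.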